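`C[CH:8](C)[CH2:5][NH:3][CH:6]=[C:9]=[O:2]`

Two bonds carry this rearrangement: C8-C9 forms and C8-C5 breaks. In the reactant `C[CH:8](C)[CH2:5][NH:3][CH:6]=[C:9]=[O:2]`, the isopropyl carbon C8 is attached to the methylene carbon C5, which is bonded to N3; N3 in turn holds C6, the end carbon of the cumulated unit that runs through C9 to O2. In the product `C[CH:8](C)/[C:9]([O-:2])=[CH:6]\[NH+:3]=[CH2:5]`, C8 stands on C9. The drawn structures show what goes with that migration. C5-N3 rises to a double bond, leaving C5 as a terminal methylene end on a nitrogen that is drawn with a positive formal charge. C9-O2 drops to a single bond, and O2 is drawn with a negative formal charge. The whole step reads `C[CH:8](C)[CH2:5][NH:3][CH:6]=[C:9]=[O:2]>>C[CH:8](C)/[C:9]([O-:2])=[CH:6]\[NH+:3]=[CH2:5]`.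

The isopropyl group thus leaves one carbon and arrives at another that lies three bonds away along the chain, and a neutral molecule becomes one drawn with separated charges. How high is the saddle point for such a migration, what does the product cost against the reactant, and how far does each number depend on the level chosen? A convention is needed for what comes next: unless something else is named, an energy here is an electronic energy at B3LYP-D3(BJ)/def2-SVP in the gas phase, and a barrier is counted from the minimum at the reactant end of the path. The saddle point and the minima on both sides were optimised there, and the step comes out with a 56.1 kcal/mol barrier in electronic energy above the minimum at the reactant end of the path at B3LYP-D3(BJ)/def2-SVP in the gas phase. Across the path the calculation finds a 10.6 kcal/mol reaction energy in electronic energy between the minima at the two ends of the path at B3LYP-D3(BJ)/def2-SVP in the gas phase.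

The nearest relative of this level is the same one with the dispersion term left out, which yields a 58.2 kcal/mol barrier in electronic energy above the minimum at the reactant end of the path at B3LYP/def2-SVP//B3LYP-D3(BJ)/def2-SVP in the gas phase. Regarding that term, at B3LYP-D3(BJ)/def2-SVP, in electronic energy, the D3(BJ) dispersion term lowers the barrier, counted from the minimum at the reactant end of the path, by 2.1 kcal/mol. The reaction energy then appears as an 11.4 kcal/mol reaction energy in electronic energy between the minima at the two ends of the path at B3LYP/def2-SVP//B3LYP-D3(BJ)/def2-SVP in the gas phase.

Next comes M06-2X/def2-TZVP, with a 61.2 kcal/mol barrier in electronic energy above the minimum at the reactant end of the path at M06-2X/def2-TZVP//B3LYP-D3(BJ)/def2-SVP in the gas phase. As a shift, going from B3LYP-D3(BJ)/def2-SVP to M06-2X/def2-TZVP//B3LYP-D3(BJ)/def2-SVP, in electronic energy in the gas phase, raises the barrier, counted from the minimum at the reactant end of the path, by 5.1 kcal/mol. The two ends of the path are separated by a 16.7 kcal/mol reaction energy in electronic energy between the minima at the two ends of the path at M06-2X/def2-TZVP//B3LYP-D3(BJ)/def2-SVP in the gas phase.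

The remaining level is ωB97M-V/def2-TZVP, for which the single points deliver a 61.5 kcal/mol barrier in electronic energy above the minimum at the reactant end of the path at ωB97M-V/def2-TZVP//B3LYP-D3(BJ)/def2-SVP in the gas phase. Its companion quantity is an 18.3 kcal/mol reaction energy in electronic energy between the minima at the two ends of the path at ωB97M-V/def2-TZVP//B3LYP-D3(BJ)/def2-SVP in the gas phase. For the barrier, going from B3LYP-D3(BJ)/def2-SVP to ωB97M-V/def2-TZVP//B3LYP-D3(BJ)/def2-SVP, in electronic energy in the gas phase, raises the barrier, counted from the minimum at the reactant end of the path, by 5.4 kcal/mol.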